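I look at the drawing: `C[S@:9](=[O:8])[C:4](C)(C)[CH2:3]c1c(F)c(F)c(F)c(F)c1F>>C[S:9][OH:8].C[C:4](C)=[CH:3]c1c(F)c(F)c(F)c(F)c1F`. S9 carries a methyl group and O8. C4, its neighbour, carries two methyl groups. C3 carries H3 and a pentafluorophenyl ring. I read the changes off these structures. H3-O8 forms. H3-C3 breaks. C4-S9 breaks. C3-C4 rises to a double bond. O8-S9 drops to a single bond. The step drawn here, read from left to right, is a sulfoxide syn elimination.

How high is the climb? I start with the forecaster's reading of the structures. The forecaster reasoned that the two methyl groups on C4 would ease the loss of C4-S9. The forecaster reasoned that the five fluorine atoms would make H3 more acidic and easier to pass to O8. The forecaster expected the conjugated, trisubstituted alkene to help the saddle point too. The forecaster concluded that the barrier should sit somewhat below that of a simple sulfoxide. What about the energy of the whole step? The forecaster reasoned that the leaving fragment would be high in energy and that the step would cost energy. The forecaster judged that the weak C4-S9 bond and the conjugated alkene would pull that cost down.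

I need a number now. What follows is electronic energy at ωB97M-V/def2-TZVP on geometries from B3LYP-D3(BJ)/def2-SVP in the gas phase, with each barrier counted from the reactant at its lowest located minimum, wherever nothing else is named. The calculation gives a barrier of 34.6 kcal/mol at ωB97M-V/def2-TZVP//B3LYP-D3(BJ)/def2-SVP in the gas phase, in electronic energy, above the reactant at its lowest located minimum. The blind forecast of 27.0 kcal/mol for the barrier in electronic energy above the reactant at its lowest located minimum at ωB97M-V/def2-TZVP//B3LYP-D3(BJ)/def2-SVP in the gas phase was 7.6 kcal/mol too low.

I commit to that saddle point and go through the kinds of energy. Zero-point energy comes in with a barrier of 30.8 kcal/mol at ωB97M-V/def2-TZVP//B3LYP-D3(BJ)/def2-SVP in the gas phase, in electronic energy with zero-point energy, above the reactant at its lowest located minimum. For enthalpy I have a barrier of 30.7 kcal/mol at ωB97M-V/def2-TZVP//B3LYP-D3(BJ)/def2-SVP in the gas phase, in enthalpy, above the reactant at its lowest located minimum. Free energy brings a barrier of 31.0 kcal/mol at ωB97M-V/def2-TZVP//B3LYP-D3(BJ)/def2-SVP in the gas phase, in free energy (harmonic, 1 atm), above the reactant at its lowest located minimum. Treating the low modes brings me to a barrier of 30.8 kcal/mol at ωB97M-V/def2-TZVP//B3LYP-D3(BJ)/def2-SVP in the gas phase, in free energy (low modes after Grimme, 1 atm), above the reactant at its lowest located minimum. A standard state fixes the concentration or pressure of each species to which a free energy refers. Moving to the other standard state, I get a barrier of 30.8 kcal/mol at ωB97M-V/def2-TZVP//B3LYP-D3(BJ)/def2-SVP in the gas phase, in free energy (low modes after Grimme, 1 M), above the reactant at its lowest located minimum.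

Where does the count start? So far it has started at the reactant's lowest minimum. The minimum at the end of the path is a starting point of its own. Back in electronic energy, and counted from there, I find a barrier of 33.9 kcal/mol at ωB97M-V/def2-TZVP//B3LYP-D3(BJ)/def2-SVP in the gas phase, in electronic energy, above the minimum at the reactant end of the path.

Where does the step lead? The step has a 10.2 kcal/mol reaction energy at ωB97M-V/def2-TZVP//B3LYP-D3(BJ)/def2-SVP in the gas phase, in electronic energy, between the minima at the two ends of the path. The same path has a 0.5 kcal/mol reaction energy at B3LYP-D3(BJ)/def2-SVP in the gas phase, in electronic energy, between the minima at the two ends of the path. The products have a 16.8 kcal/mol reaction energy at ωB97M-V/def2-TZVP//B3LYP-D3(BJ)/def2-SVP in the gas phase, in electronic energy, between the separate, relaxed molecules of the two sides. The blind forecast of 11.0 kcal/mol for the reaction energy in electronic energy between the separate, relaxed molecules of the two sides at ωB97M-V/def2-TZVP//B3LYP-D3(BJ)/def2-SVP in the gas phase was 5.8 kcal/mol too low.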